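`N#CC[C:9]#[N+:5][S-:6].CC[C:4](C1CC1)=[O:8]>>CC[C@@:4]1(C2CC2)[S:6][N:5]=[C:9](CC#N)[O:8]1`

`FC(F)(F)[C:9]#[N+:5][S-:6].CC[C:4](C1CC1)=[O:8]>>CC[C@:4]1(C2CC2)[S:6][N:5]=[C:9](C(F)(F)F)[O:8]1`

Taken from left to right as drawn, each of the two reactions is a 1,3-dipolar cycloaddition of a nitrile sulfide to a carbonyl group.

The ketone is the same on the left-hand side of the cyanomethyl member and of the trifluoromethyl member: C4 carries an ethyl group and a cyclopropyl ring and is double-bonded to O8. Beside it stands a nitrile sulfide, a chain of the three atoms C9, N5 and S6, with a triple bond between C9 and N5, a positive formal charge on N5 and a negative one on S6. The right-hand side of each reaction is one molecule. Its five-membered ring holds one oxygen, one sulfur, one nitrogen and two carbons. Two bonds form: C9-O8 and S6-C4. O8-C4 drops to a single bond, and the triple bond C9-N5 becomes a double bond. The formal charges on N5 and S6 are gone. The one group that is changed sits on C9: a cyanomethyl group in the cyanomethyl member, a trifluoromethyl group in the trifluoromethyl member. On the left-hand side it is bonded to the end carbon of the chain. On the right-hand side it is bonded to the ring carbon C9, between O8 and N5. On both sides it sits directly on an atom whose bonds change.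

The structures of reactants and products were optimised once, in the gas phase, and both media use them; two reaction energies within 1.0 kcal/mol of each other are too close to call; otherwise the more negative one is named as the lower; the reaction energies compared are electronic ones, from the single level B3LYP-D3(BJ)/def2-SVP; one definition serves both members: right-hand side less left-hand side, taken between the separate, relaxed molecules of the two sides.

In the gas phase the reaction energy of the cyanomethyl member is -35.4 kcal/mol and that of the trifluoromethyl member -35.1 kcal/mol: a difference of 0.3 kcal/mol, too close to call.

In a conductor-like polarizable continuum model of acetonitrile, -29.5 kcal/mol is computed as the reaction energy of the cyanomethyl member, -33.1 kcal/mol as that of the trifluoromethyl member: the trifluoromethyl member is lower in reaction energy by 3.6 kcal/mol.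

The trifluoromethyl member's reaction energy less the cyanomethyl member's equals the energy of an exchange on paper, in which the trifluoromethyl member's reaction runs forwards and the cyanomethyl member's backwards.

The cyanomethyl member's reaction energy shifts by +5.9 kcal/mol between the gas phase and the conductor-like model of acetonitrile; the trifluoromethyl member's shifts by +2.0 kcal/mol; with its sign, the difference is +0.3 kcal/mol before and -3.6 kcal/mol after the change, 3.9 kcal/mol apart.

For 38 counted pairs from 36 reactions of the class, the median shift of a reaction energy is 4.8 kcal/mol in size, the median change of a difference 1.6 kcal/mol; eight in ten differences change by 2.8 kcal/mol or less; for the 31 pairs that can be ranked in the gas phase, the ranking in the conductor-like model of acetonitrile is the same in 29, reversed in 1 and too close to call in 1; this pair is one of the pairs counted for the class.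

For one more pair from the class, take the difference in the conductor-like model of acetonitrile to be its value in the gas phase: within 2.8 kcal/mol of that value eight times out of ten; in 29 of the 31 ranked pairs the lower member stays the same; a difference changes by 1.6 kcal/mol in the median, a reaction energy on its own shifts by 4.8 kcal/mol: at least twice as much; whether the continuum model is right in itself, these counts do not say.

Carried over unchanged, this pair's difference would be off by 3.9 kcal/mol, outside the 2.8 kcal/mol allowed; and a ranking is possible in the conductor-like model of acetonitrile (the trifluoromethyl member lower) but not in the gas phase.

How often such an estimate holds was counted on some computed cases of the class; for further cases it may hold less often.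

On the same geometries the more reliable ωB97M-V/def2-TZVP gives gas-phase reaction energies of -42.8 kcal/mol for the cyanomethyl member and -43.8 kcal/mol for the trifluoromethyl member.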